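Which bonds change in `[CH2:5]=[CH2:6].[H]/N=C/[C:7](=O)[C:3](=O)O>>[H]/N=C/[C:7](=O)[CH2:5][CH2:6][C:3](=O)O`, and what does the calculation say of its barrier?

The reacting atoms form a ring of four at the saddle point: C3, C7, C5 and C6. Two carbon-carbon bonds form, a carbon-carbon bond breaks and a carbon-carbon double bond becomes a single bond: this pattern the step shares with the other members of its class, steps that start from two molecules, all from a public data set, all recomputed at one level. Membership goes by the changing bonds and by which of them share an atom, not by what else the molecules bear; the largest member has 10 non-hydrogen atoms.

One molecule is ethene: two methylene carbons, C5 and C6, joined by a double bond, each bearing two hydrogens. The other is an open chain of three carbons. At one end stands an imine group, whose carbon carries one hydrogen and is double-bonded to a nitrogen with a hydrogen of its own. The imine carbon is attached to C7, a ketone carbon with a doubly bonded oxygen. C7 is joined by a single bond to C3, the carbon of a carboxylic acid group, which bears a doubly bonded oxygen and a hydroxyl group. The two carbonyl carbons are neighbours, and the bond between them is the one that is lost: C3-C7 breaks. C6-C3 forms, C5-C7 forms, and C5-C6 drops to a single bond. The product has a bridge of two methylene groups between the ketone and the acid: C7 now bears C5 in place of C3, and C3 bears C6 in place of C7.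

In this class two molecules meet at the saddle point; level, geometries and harmonic frequencies: B3LYP-D3(BJ)/def2-SVP, gas phase; both barriers count from the separated molecules. To the electronic barrier is added the change in zero-point energy, the energy that a molecule's vibrations keep even at absolute zero. This step's barrier goes from 50.7 kcal/mol in electronic energy to 51.5 kcal/mol with zero-point energy: by +0.8 kcal/mol. Among 186 steps of this class the correction runs from +0.1 kcal/mol to +1.5 kcal/mol in four cases of five, with +0.9 kcal/mol as its median; the step told here lies inside that range. On a further step of the class add 0.9 kcal/mol to the electronic barrier and keep a margin of 0.8 kcal/mol: that held in at least four of five counted steps. This step's own sum, 51.6 kcal/mol, misses the computed 51.5 kcal/mol by 0.1 kcal/mol: inside the margin.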